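Question: which bonds have to be made and which broken in `C[C:8]#[N+:3][CH2-:2].C/[N:1]=[CH:9]/CC(F)(F)F>>C[C:8]1=[N:3][CH2:2][N:1](C)[C@@H:9]1CC(F)(F)F`, and what does the calculation give for this step?

The bonds to be made are C8-C9 and C2-N1, and no bond has to be broken outright. The step drawn here, read from left to right, is a 1,3-dipolar cycloaddition of a nitrile ylide to an imine.

Two molecules stand on the left. The nitrile ylide `C[C:8]#[N+:3][CH2-:2]` has the reacting chain C8, N3, C2: C8 carries a methyl group and is triply bonded to N3, which bears the formal positive charge, and C2 is a methylene end with the formal negative charge. The imine `C/[N:1]=[CH:9]/CC(F)(F)F` has a double bond between N1 and C9; N1 carries a methyl group, and C9 carries one hydrogen and a methylene that bears a trifluoromethyl group. One molecule stands on the right, `C[C:8]1=[N:3][CH2:2][N:1](C)[C@@H:9]1CC(F)(F)F`, a five-membered ring of C8, N3, C2, N1 and C9 with no formal charge. C8-C9 is a new bond between two carbon atoms, and C2-N1 is a new bond between the methylene end and the imine nitrogen. C9-N1 drops to a single bond, and the carbon-nitrogen triple bond of the ylide is a double bond in the ring. C9 is a stereocentre in the product, drawn as one configuration.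

By reaction energy is meant the difference between the separate, relaxed molecules of the two sides; the geometries come from B3LYP-D3(BJ)/def2-SVP and stay the same at both levels; the energies are electronic, in the gas phase. At B3LYP/def2-SVP this step's reaction energy is -54.7 kcal/mol; at B3LYP-D3(BJ)/def2-SVP it is -62.9 kcal/mol; the shift is -8.2 kcal/mol. Within the class, over 45 counted steps, the median shift is -6.8 kcal/mol and eight of ten fall between -8.8 kcal/mol and -5.6 kcal/mol; among those counted, this step lies inside that span. On a further step of the class, its reaction energy at B3LYP/def2-SVP less 6.8 kcal/mol stands for the one at B3LYP-D3(BJ)/def2-SVP, give or take 2.0 kcal/mol, that span's farthest reach from its median; the margin is on the shift between the two levels alone, not on how accurate either level is. On this step: -54.7 kcal/mol less 6.8 kcal/mol gives -61.5 kcal/mol; at B3LYP-D3(BJ)/def2-SVP the calculation gives -62.9 kcal/mol; the difference, 1.4 kcal/mol, is inside the margin.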